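`CC(=O)/[CH:7]=[N+:8](\C)[CH2-:2].C1CC1[CH:3]=[CH2:4]`

On the board we have C7 carrying the acetyl group, N8 carrying a methyl group and the formal positive charge, and C2 as a bare methylene end with the formal negative charge. On the alkene, C3 carries a cyclopropyl group and C4 is a bare methylene end. We write the step out: `CC(=O)/[CH:7]=[N+:8](\C)[CH2-:2].C1CC1[CH:3]=[CH2:4]>>CC(=O)[C@@H:7]1[N:8](C)[CH2:2][C@@H:3](C2CC2)[CH2:4]1`.

As drawn, from left to right, this step is a 1,3-dipolar cycloaddition of an azomethine ylide to an alkene.

Bonds C7-C4 and C2-C3 form, and C4-C3 and C7-N8 drop to single bonds. The product holds a five-membered ring with one nitrogen in it. The path we follow runs through the exo transition state, with the acetyl carbonyl group s-cis to the reacting C7-N8 double bond.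

What should we look for before any calculation? From the structures alone a forecaster would call the alkene unactivated. The forecaster reasoned that the frontier-orbital gap should be moderate. It reasoned that the barrier should stand above that of an electron-poor alkene. The forecaster expected a strongly exothermic step with pi bonds traded for sigma bonds and the ylide's charge separation relieved. It reasoned that the lost acetyl conjugation and the new ring should offset part of this.

Now we need a convention for the energies: unless the sentence names something else, read every energy as electronic energy at ωB97M-V/def2-TZVP on geometries from B3LYP-D3(BJ)/def2-SVP in the gas phase and every barrier as measured from the separated molecules. How high is the climb? The calculation gives a 5.0 kcal/mol barrier at ωB97M-V/def2-TZVP//B3LYP-D3(BJ)/def2-SVP in the gas phase, in electronic energy, above the separated molecules. The blind forecast of 14.0 kcal/mol for the barrier in electronic energy above the separated molecules at ωB97M-V/def2-TZVP//B3LYP-D3(BJ)/def2-SVP in the gas phase was 9.0 kcal/mol too high.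

We now walk up a ladder of energy kinds, keeping the same saddle point. Next on our ladder stands a 6.3 kcal/mol barrier at ωB97M-V/def2-TZVP//B3LYP-D3(BJ)/def2-SVP in the gas phase, in electronic energy with zero-point energy, above the separated molecules. Then we come to a 5.9 kcal/mol barrier at ωB97M-V/def2-TZVP//B3LYP-D3(BJ)/def2-SVP in the gas phase, in enthalpy, above the separated molecules.

The next rung is the quantity that enters the rate constant of transition state theory, taken as the difference between the saddle point and the starting state. On that rung we read an 18.5 kcal/mol barrier at ωB97M-V/def2-TZVP//B3LYP-D3(BJ)/def2-SVP in the gas phase, in free energy (harmonic, 1 atm), above the separated molecules. The standard state gives us a 16.6 kcal/mol barrier at ωB97M-V/def2-TZVP//B3LYP-D3(BJ)/def2-SVP in the gas phase, in free energy (harmonic, 1 M), above the separated molecules. Treating the low modes, we arrive at a 19.5 kcal/mol barrier at ωB97M-V/def2-TZVP//B3LYP-D3(BJ)/def2-SVP in the gas phase, in free energy (low modes after Grimme, 1 atm), above the separated molecules. The last rung holds a 17.6 kcal/mol barrier at ωB97M-V/def2-TZVP//B3LYP-D3(BJ)/def2-SVP in the gas phase, in free energy (low modes after Grimme, 1 M), above the separated molecules.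

So far our count starts at the separated molecules. The other starting point on the board is the complex of the two partners. From there we have a 9.2 kcal/mol barrier at ωB97M-V/def2-TZVP//B3LYP-D3(BJ)/def2-SVP in the gas phase, in electronic energy, above the complex of the two partners. The same starting point also carries a 12.3 kcal/mol barrier at ωB97M-V/def2-TZVP//B3LYP-D3(BJ)/def2-SVP in the gas phase, in free energy (harmonic, 1 atm), above the complex of the two partners. Counted from the complex of the two partners the barrier in electronic energy at B3LYP-D3(BJ)/def2-SVP in the gas phase is 5.2 kcal/mol higher than counted from the separated molecules. One caution: in a basis of this size each partner borrows the other's basis functions once the two are close, which lowers the complex and the transition state by a few kcal/mol against the separated molecules (basis-set superposition).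

Where does the step lead? We find a reaction energy of -49.4 kcal/mol at ωB97M-V/def2-TZVP//B3LYP-D3(BJ)/def2-SVP in the gas phase, in electronic energy, between the minima at the two ends of the path. We also have a reaction energy of -40.3 kcal/mol at B3LYP-D3(BJ)/def2-SVP in the gas phase, in electronic energy, between the minima at the two ends of the path. The two sides show a reaction energy of -60.5 kcal/mol at ωB97M-V/def2-TZVP//B3LYP-D3(BJ)/def2-SVP in the gas phase, in electronic energy, between the separate, relaxed molecules of the two sides. The blind forecast of -40.0 kcal/mol for the reaction energy in electronic energy between the separate, relaxed molecules of the two sides at ωB97M-V/def2-TZVP//B3LYP-D3(BJ)/def2-SVP in the gas phase was 20.5 kcal/mol too high.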